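`N[CH:4]=[CH2:3].[H]/N=[CH:1]\C(=C)C=O`

The vinylamine carries an amino group directly on C4, and C3 is the unsubstituted methylene end of its carbon-carbon double bond. C4 bears one hydrogen besides the amino group, and C3 bears two. The partner is an imine: C1, the imine carbon, bears the hydrogen H1 and is joined to a carbon that carries a formyl group and a doubly bonded methylene group, and the imine nitrogen carries one hydrogen. The two molecules react as `N[CH:4]=[CH2:3].[H]/N=[CH:1]\C(=C)C=O>>[H]/N=[C:1](/C(=C)C=O)[CH:4](N)[CH3:3]`. A carbon-carbon bond forms, a carbon-hydrogen bond forms, a carbon-hydrogen bond breaks and a carbon-carbon double bond becomes a single bond: this pattern the step shares with the other members of its class, steps that start from two molecules, all from a public data set, all recomputed alike. The sorting looks at the changing bonds and at which of them share an atom, at nothing beyond in the molecules; the members hold up to 10 non-hydrogen atoms. C4-C1 forms, linking the amino-bearing carbon of the vinylamine to the imine carbon. C1-H1 breaks and C3-H1 forms, taking H1 from the imine carbon to the methylene end of the vinylamine. C4-C3 drops to a single bond. At the saddle point the reacting atoms C1, H1, C3 and C4 form a ring of four atoms. In the product C1 bears C4 where it bore H1, C4 bears the amino group, one hydrogen and C3, and C3 is a methyl carbon. Electronic energies in the gas phase, barriers from the separated molecules; both levels on geometries from B3LYP-D3(BJ)/def2-SVP. From B3LYP/def2-SVP to B3LYP-D3(BJ)/def2-SVP this step's barrier goes from 76.3 kcal/mol to 69.9 kcal/mol: by -6.4 kcal/mol. Its class, 86 steps computed alike, has a median of -5.7 kcal/mol for that change, with eight of ten from -7.4 kcal/mol to -4.2 kcal/mol: this step lies inside that span. The barrier at B3LYP-D3(BJ)/def2-SVP of a next step computed alike is estimated by its barrier at B3LYP/def2-SVP with the class's median added, give or take 1.7 kcal/mol: in the class itself that held for eight of ten or more of the steps. Two distances for this step: 6.4 kcal/mol between its barriers at B3LYP/def2-SVP and at B3LYP-D3(BJ)/def2-SVP as they stand, 0.7 kcal/mol once the median is added (70.6 kcal/mol): the latter is within the allowance. The 86 steps counted include this step.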